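In `CC(=O)[N-:2][N+:3](C)=[CH2:8].C[C:7]#[C:6]C=O>>CC(=O)[N:2]1[N:3](C)[CH2:8][C:7](C)=[C:6]1C=O`, two bonds form, C8-C7 and N2-C6, and each links one reactant to the other. C8-N3 drops to a single bond, and the triple bond C7-C6 drops to a double bond. One reactant is an open chain in which N3 stands between N2 and C8. N2 bears a formal negative charge and an acetyl group. N3 bears a formal positive charge and a methyl group, and its double bond goes to C8, a methylene carbon with two hydrogens and no other substituent. The other reactant is an aldehyde: the formyl group sits directly on C6, and a methyl group sits on C7, at the opposite end of the triple bond. The product is a neutral molecule with a new five-membered ring. Within that ring both nitrogens are formally uncharged, C8 is a methylene carbon between N3 and C7, and C6 carries N2 beside its formyl group.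

This reaction's class has a card (a summary in numbers, counted over reactions of one class), which rests on 30 reactions of our own computing; each is, as drawn, a 1,3-dipolar cycloaddition of an azomethine imine to an alkyne; they all pair an azomethine imine with ethyne or a disubstituted alkyne. The setting: electronic energy, ωB97M-V/def2-TZVP//B3LYP-D3(BJ)/def2-SVP, the gas phase; a barrier is measured from the separated molecules. The card's barriers have a median of 11.4 kcal/mol; eight of ten lie between 8.5 kcal/mol and 13.8 kcal/mol. Tried on its own members, each left out in turn, the median of the others misses the calculated barrier by 1.9 kcal/mol on the mean; 53% of these estimates lie within two kcal/mol. For this reaction the estimate, the median of the other members, is 11.3 kcal/mol. The calculation on this reaction itself puts the barrier at 11.8 kcal/mol. This barrier lies inside the span in which eight of ten of the card's barriers lie. The estimate is 0.5 kcal/mol too low; this miss is smaller than the card's mean error, 1.9 kcal/mol. At the saddle point, the card has C8-C7 between 2.11 Å and 2.28 Å in eight of ten reactions and estimates 2.17 Å; calculated: 2.07 Å; the card has N2-C6 between 2.30 Å and 2.55 Å in eight of ten reactions and estimates 2.39 Å; calculated: 2.55 Å.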